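Two bonds are at stake in `CS[C:9](=[S:5])[O:8][c:7]1ccc(OC(C)C)cc1>>CS[C:9]([S:5][c:7]1ccc(OC(C)C)cc1)=[O:8]`: C7-S5 forms and C7-O8 breaks. The step drawn here, read from left to right, is a 1,3 shift of an aryl group from oxygen to sulfur in O-aryl thiono compounds. In the reactant the ring carbon C7 is bound to O8, and O8 and S5 both stand on C9, which also bears the methylthio group. Around C9 the drawn structures exchange the roles of oxygen and sulfur: O8-C9 rises to a double bond and C9-S5 drops to a single bond. So C7 passes from one end of the three-atom unit O8, C9, S5 to the other.

How high is the saddle point between these two structures? And when a barrier for this shift is quoted, which number is meant: in which kind of energy, and counted from where? One and the same saddle point gives several correct answers, and this discussion takes them in turn.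

Any answer needs a common convention. Unless the sentence names something else, read every energy as electronic energy at ωB97M-V/def2-TZVP on geometries from B3LYP-D3(BJ)/def2-SVP in the gas phase and every barrier as measured from the reactant at its lowest located minimum. On that footing the shift faces a barrier that comes to 44.0 kcal/mol in electronic energy above the reactant at its lowest located minimum at ωB97M-V/def2-TZVP//B3LYP-D3(BJ)/def2-SVP in the gas phase.

Vibrations come in next, and the step shows a barrier that comes to 42.3 kcal/mol in electronic energy with zero-point energy above the reactant at its lowest located minimum at ωB97M-V/def2-TZVP//B3LYP-D3(BJ)/def2-SVP in the gas phase. Thermal terms enter with the next kind of energy, where the step shows a barrier that comes to 42.3 kcal/mol in enthalpy above the reactant at its lowest located minimum at ωB97M-V/def2-TZVP//B3LYP-D3(BJ)/def2-SVP in the gas phase.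

The free energy of activation is the difference in free energy between the transition state and the reactant, the quantity that enters the rate constant in transition-state theory. The calculation places the step at a barrier that comes to 43.1 kcal/mol in free energy (harmonic, 1 atm) above the reactant at its lowest located minimum at ωB97M-V/def2-TZVP//B3LYP-D3(BJ)/def2-SVP in the gas phase. Going from electronic energy to free energy (harmonic, 1 atm) at B3LYP-D3(BJ)/def2-SVP in the gas phase moves the barrier, counted from the reactant at its lowest located minimum, by 0.9 kcal/mol: the two values count as about the same. A separate treatment of the soft vibrations gives a barrier that comes to 42.5 kcal/mol in free energy (low modes after Grimme, 1 atm) above the reactant at its lowest located minimum at ωB97M-V/def2-TZVP//B3LYP-D3(BJ)/def2-SVP in the gas phase. Going from electronic energy to free energy (low modes after Grimme, 1 atm) at B3LYP-D3(BJ)/def2-SVP in the gas phase lowers the barrier, counted from the reactant at its lowest located minimum, by 1.5 kcal/mol.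

The standard state is the remaining item on this way. With the other standard state, the harmonic treatment brings a barrier that comes to 43.1 kcal/mol in free energy (harmonic, 1 M) above the reactant at its lowest located minimum at ωB97M-V/def2-TZVP//B3LYP-D3(BJ)/def2-SVP in the gas phase. The treatment of the soft vibrations brings a barrier that comes to 42.5 kcal/mol in free energy (low modes after Grimme, 1 M) above the reactant at its lowest located minimum at ωB97M-V/def2-TZVP//B3LYP-D3(BJ)/def2-SVP in the gas phase.

From where is the barrier counted? The reactant is one molecule, so no pair of partners and no complex enter the count. The reactant end of the path has a minimum of its own, a starting point in its own right. The shift shows a barrier that comes to 44.0 kcal/mol in electronic energy above the minimum at the reactant end of the path at ωB97M-V/def2-TZVP//B3LYP-D3(BJ)/def2-SVP in the gas phase.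

Where does the step lead? The product `CS[C:9](=[O:8])[S:5][c:7]1ccc(OC(C)C)cc1` carries the aryl group on S5, and O8 is the carbonyl oxygen on C9. The step has a -14.2 kcal/mol reaction energy in electronic energy between the minima at the two ends of the path at B3LYP-D3(BJ)/def2-SVP in the gas phase. It has a -15.9 kcal/mol reaction energy in electronic energy between the minima at the two ends of the path at ωB97M-V/def2-TZVP//B3LYP-D3(BJ)/def2-SVP in the gas phase.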